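Given the sulfoxide `CC(C)C(C)(C)[S@@](C)=O`, which hydrogen does its oxygen take in forming an alkene, and how high is the barrier on each path?

Labelled for the first route, the reactant is `C[CH:8](C)[C:4](C)(C)[S@@:6](C)=[O:10]`. C4 carries the sulfur S6, two methyl groups and the isopropyl carbon C8. S6 bears a methyl group and the oxygen O10. C8 holds two methyl groups of its own and a single hydrogen, H8. Labelled for the second route, the same reactant is `CC(C)[C@@:4](C)([CH3:5])[S@@:6](C)=[O:10]`, where one of the methyl groups on C4 is numbered C5 and one of its hydrogens is H5. That gives two kinds of hydrogen on the carbons next to C4: the methine hydrogen H8 on C8 and the methyl hydrogen H5 on C5.

The methyl hydrogen path is `CC(C)[C@@:4](C)([CH3:5])[S@@:6](C)=[O:10]>>CC(C)[C:4](C)=[CH2:5].C[S:6][OH:10]`. In it H5-C5 breaks, H5-O10 forms, C4-S6 breaks, S6-O10 drops to a single bond and C5-C4 rises to a double bond. The alkene `[CH2:5]=[C:4](C)C(C)C` has a methylene end at C5, and C4 keeps one methyl group and the isopropyl group. The methine hydrogen path is `C[CH:8](C)[C:4](C)(C)[S@@:6](C)=[O:10]>>C[C:8](C)=[C:4](C)C.C[S:6][OH:10]`. In it H8-C8 breaks, H8-O10 forms, C4-S6 breaks, S6-O10 drops to a single bond and C8-C4 rises to a double bond. The alkene `CC(C)=C(C)C` has two methyl groups on each end of its double bond. Both paths leave the same sulfur fragment, `C[S:6][OH:10]`, with the moved hydrogen on O10 and S6 still joined to its methyl group. What divides them is the hydrogen taken and the alkene left behind.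

The forecaster thought that two effects would pull in opposite directions. It reasoned that the alkene with four methyl groups would be the stabler product and that part of this stability would be felt at the transition state. The forecaster argued that the two methyl groups on C8 would have to eclipse those on C4 on the methine hydrogen path. It thought that the sulfinyl group would get in the way in the same region and that H8 would be the hardest hydrogen for O10 to reach. The forecaster reasoned that the methyl hydrogen path would eclipse only the hydrogens on C5 against the substituents on C4. The forecaster judged that these penalties at C8 would outweigh the product advantage. The forecaster expected that the methyl hydrogen path would have the lower barrier and that the product term would offset part of the gap.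

Unless something else is named, an energy here is an electronic energy at ωB97M-V/def2-TZVP on geometries from B3LYP-D3(BJ)/def2-SVP in the gas phase, and a barrier is counted from the reactant at its lowest located minimum. On the order of the two barriers: the blind forecast that the methyl hydrogen path would have the lower barrier holds: the barrier in electronic energy above the reactant at its lowest located minimum at ωB97M-V/def2-TZVP//B3LYP-D3(BJ)/def2-SVP in the gas phase on the methyl hydrogen path, 33.5 kcal/mol, is lower than that on the methine hydrogen path, 35.8 kcal/mol. The blind forecast of 1.5 kcal/mol for the gap by which the methyl hydrogen path would lie below the other, both barriers taken in electronic energy above the reactant at its lowest located minimum at ωB97M-V/def2-TZVP//B3LYP-D3(BJ)/def2-SVP in the gas phase, came out 0.8 kcal/mol too small, which counts as a hit. The methyl hydrogen path is favoured over the methine hydrogen path, of the paths computed: the barrier in electronic energy above the reactant at its lowest located minimum at ωB97M-V/def2-TZVP//B3LYP-D3(BJ)/def2-SVP in the gas phase of the methyl hydrogen path lies 2.3 kcal/mol below that of the methine hydrogen path.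

What do the two transition states share, and where do they part? Charges are IAO charges and bond orders are Wiberg bond orders in the IAO basis, at B3LYP-D3(BJ)/def2-SVP. The transition state is central in both paths. Looking at the whole of the change in the reacting bonds and at the atoms common to both paths, the two paths are about the same in the mean share of their change in bond order that the three forming and breaking bonds have made, the charge on C4, the charge on S6, the charge on O10 and the synchronicity, all at the transition state. Taking the hydrogen transfer path by path, at the transition state of the methyl hydrogen path, H5-C5 and H5-O10 are about equally far along, and at the transition state of the methine hydrogen path, H8-C8 and H8-O10 are about equally far along.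

Next come the hydrogen and the carbon it leaves, the atoms that differ between the paths. The methyl hydrogen path shows a charge of 0.23 e on H5 at the transition state of the methyl hydrogen path and a charge of -0.43 e on C5. The methine hydrogen path shows a charge of 0.22 e on H8 at the transition state of the methine hydrogen path and a charge of -0.12 e on C8.

Now the two sides of each reaction: the reaction energy in electronic energy between the separate, relaxed molecules of the two sides at ωB97M-V/def2-TZVP//B3LYP-D3(BJ)/def2-SVP in the gas phase on the methine hydrogen path, 16.8 kcal/mol, and that on the methyl hydrogen path, 17.4 kcal/mol, are about the same. A second pair of barriers stands beside the first: the barrier in electronic energy above the reactant at its lowest located minimum at B3LYP-D3(BJ)/def2-SVP in the gas phase on the methine hydrogen path, 22.7 kcal/mol, is higher than that on the methyl hydrogen path, 20.7 kcal/mol.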